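In `CO[B:2](OC)[CH2:8][CH:5]=[CH2:6].C=C[CH:9]=[O:3]>>C=C[C@H:9]([CH2:6][CH:5]=[CH2:8])[O:3][B:2](OC)OC`, two bonds have to form, C6-C9 and B2-O3, and one has to break, C8-B2. The step drawn here, read from left to right, is an allylboration of an aldehyde. The boron partner is `[CH2:6]=[CH:5][CH2:8][B:2](OC)OC`: B2 carries two methoxy groups and the allyl chain, three substituents in all. That chain runs from the methylene carbon C8, bound to B2, through the methine carbon C5 to the terminal methylene carbon C6, with the carbon-carbon double bond drawn between C5 and C6. The aldehyde is `C=C[CH:9]=[O:3]`, acrolein: C9 is the carbonyl carbon, double-bonded to O3, and it bears one hydrogen and a vinyl group. The two molecules are joined at two pairs of atoms: the terminal carbon C6 bonds to the carbonyl carbon C9, and the carbonyl oxygen O3 bonds to B2. Along the chain, C5-C8 rises to a double bond and C6-C5 drops to a single bond, so the carbon-carbon double bond shifts by one position along the three carbons. O3-C9 drops to a single bond. The vinyl group on C9 and the two methoxy groups on B2 stay as drawn. At the saddle point the reacting atoms B2, O3, C9, C6, C5 and C8 form a ring of six atoms, in a boat shape. In the product, `[CH2:8]=[CH:5][CH2:6][C@@H:9](C=C)[O:3][B:2](OC)OC`, C9 is a stereocentre bearing hydrogen, the vinyl group, O3 and C6; the chain ends in the new double bond C5-C8; and B2 bears three oxygens, O3 and those of the two methoxy groups. Both barriers are electronic energies in the gas phase, counted from the separated molecules, on geometries from B3LYP-D3(BJ)/def2-SVP. 4.7 kcal/mol at B3LYP-D3(BJ)/def2-SVP, 10.8 kcal/mol at B3LYP-D3(BJ)/def2-TZVP: this step's barrier moves by +6.1 kcal/mol between the two. Eight of ten of the 56 steps of its class computed alike show a move between +5.6 kcal/mol and +8.1 kcal/mol, with a median of +6.8 kcal/mol: this step lies inside that span. The barrier at B3LYP-D3(BJ)/def2-SVP with the class's median added came within 1.3 kcal/mol of the barrier at B3LYP-D3(BJ)/def2-TZVP in eight of ten or more of these steps: allow for as much on a next step of the class. Held against this step: the sum, 11.5 kcal/mol, lies 0.7 kcal/mol from the barrier at B3LYP-D3(BJ)/def2-TZVP, 10.8 kcal/mol: inside the allowance.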